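`COC(=O)C1=C(C(F)(F)F)[C@H:2]2[N:7]=[N:5][C@:4]1(C)[N:1]=[N:8]2`

Each reacting carbon of the bicyclic reactant has its own set of neighbours. The bridgehead C4 bears a methyl group and is joined to the alkene carbon that holds the methyl ester group. The bridgehead C2 bears a hydrogen and is joined to the alkene carbon that holds the trifluoromethyl group. Three links run between these bridgeheads: the alkene, the nitrogen pair N5 and N7, and the nitrogen pair N1 and N8. The step as drawn is `COC(=O)C1=C(C(F)(F)F)[C@H:2]2[N:7]=[N:5][C@:4]1(C)[N:1]=[N:8]2>>COC(=O)c1c(C(F)(F)F)[cH:2][n:7][n:5][c:4]1C.[N:8]#[N:1]`.

The step drawn here, read from left to right, is a retro-Diels-Alder loss of dinitrogen from the bicyclic adduct of an azine and an alkyne.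

Two bonds break, C4-N1 and N8-C2, and the atoms N1 and N8 depart as dinitrogen. N1-N8 is drawn double in the reactant and triple in the departing molecule. C4-N5 and C2-N7 are drawn single in the reactant, and both belong to the ring of the product. That product is a six-membered ring with two adjacent nitrogen atoms, carrying the methyl, ester and trifluoromethyl groups.

How high is the saddle point between these structures? From which minimum is its height counted, and does the figure stay put when the energy is evaluated anew on the same geometries?

For all that comes below, barriers are counted from the reactant at its lowest located minimum; unless something else is named they are given in electronic energy, in the gas phase, at ωB97M-V/def2-TZVP//B3LYP-D3(BJ)/def2-SVP. For this loss of dinitrogen the calculation finds a 1.8 kcal/mol barrier in electronic energy above the reactant at its lowest located minimum at ωB97M-V/def2-TZVP//B3LYP-D3(BJ)/def2-SVP in the gas phase.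

The reactant is a single molecule. The path has its own starting point as well, and the count from there comes to a 1.8 kcal/mol barrier in electronic energy above the minimum at the reactant end of the path at ωB97M-V/def2-TZVP//B3LYP-D3(BJ)/def2-SVP in the gas phase.

What becomes of the figure when the geometries stay as they are and the method changes? Keeping the structures of the saddle point and of the minima on both sides as B3LYP-D3(BJ)/def2-SVP gave them, the barrier in electronic energy above the reactant at its lowest located minimum in the gas phase is 1.0 kcal/mol at B3LYP-D3(BJ)/def2-SVP, 0.6 kcal/mol at B3LYP-D3(BJ)/def2-TZVP, 2.0 kcal/mol at ωB97X-D/6-311+G(d,p) and 1.8 kcal/mol at ωB97M-V/def2-TZVP.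

Two shifts can be stated against the level of the geometries. In the first, from B3LYP-D3(BJ)/def2-SVP to B3LYP-D3(BJ)/def2-TZVP//B3LYP-D3(BJ)/def2-SVP the barrier, counted from the reactant at its lowest located minimum, moves by 0.4 kcal/mol, which counts as about the same; both barriers are in electronic energy in the gas phase. In the second, from B3LYP-D3(BJ)/def2-SVP to ωB97X-D/6-311+G(d,p)//B3LYP-D3(BJ)/def2-SVP the barrier, counted from the reactant at its lowest located minimum, moves by 1.0 kcal/mol, which counts as about the same; both barriers are in electronic energy in the gas phase.

Where does the step lead once dinitrogen has gone? The step ends with a reaction energy of -60.0 kcal/mol in electronic energy between the minima at the two ends of the path at B3LYP-D3(BJ)/def2-SVP in the gas phase. It also has a reaction energy of -62.0 kcal/mol in electronic energy between the minima at the two ends of the path at ωB97M-V/def2-TZVP//B3LYP-D3(BJ)/def2-SVP in the gas phase.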